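The bond to be made in `[H]/N=[CH:8]/[O:4]/[C:7](C)=[N:6]/O>>[H]/N=[CH:8]/[N:6](O)[C:7](C)=[O:4]` is C8-N6, and the bond to be broken is C8-O4. A carbon-nitrogen bond forms, a carbon-oxygen bond breaks, a carbon-oxygen single bond becomes a double bond and a carbon-nitrogen double bond becomes a single bond: this pattern the step shares with the other members of its class, steps that start from one molecule, all from two public data sets, all recomputed alike. The class takes in which changing bonds share an atom and leaves out all else in a structure; in size the members go up to 9 non-hydrogen atoms. The reactant is an open chain. Its C8 carries one hydrogen, has a double bond to an imine nitrogen that bears a hydrogen of its own, and has a single bond to the bridging oxygen O4. The other neighbour of O4 is C7, which carries a methyl group and has a double bond to N6, and N6 carries a hydroxyl group. C8 and N6 are linked through the two atoms O4 and C7. In this step C8, with its imine unit, passes from O4 to N6; C7-O4 rises to a double bond and C7-N6 drops to a single bond. At the saddle point C8, O4, C7 and N6 form a ring of four atoms. In the product O4 is a terminal carbonyl oxygen on C7, and N6 has three single bonds, to its hydroxyl oxygen, to C7 and to C8. Counted from the minimum at the reactant end of the path: electronic energies, gas phase, geometries from B3LYP-D3(BJ)/def2-SVP throughout. 43.6 kcal/mol at M06-2X/def2-TZVP, 41.1 kcal/mol at ωB97M-V/def2-TZVP: this step's barrier moves by -2.5 kcal/mol between the two. For that change the class's median is -2.9 kcal/mol over 50 steps computed alike; eight of ten lie between -4.6 kcal/mol and -2.2 kcal/mol; this step lies inside that span. A next step of this class computed alike: its barrier at M06-2X/def2-TZVP plus the class's median, give or take 1.7 kcal/mol, is what to expect at ωB97M-V/def2-TZVP: it held in eight of ten or more of these steps. If nothing is added, this step's barrier at M06-2X/def2-TZVP is 2.5 kcal/mol off the one at ωB97M-V/def2-TZVP; once the median is added the distance is 0.4 kcal/mol (the sum: 40.7 kcal/mol): within the allowance. The 50 steps counted include this step.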